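Which of the two orientations of `[N-]=[N+]=NS(=O)(=O)c1ccccc1` across `C=C=C` has the smaller barrier, and how do the two transition states compare?

In `O=S(=O)(c1ccccc1)[N:7]=[N+:5]=[N-:1]` the benzenesulfonyl group sits on N7, and N7 is joined through N5 to the bare terminal nitrogen N1. In `C=[C:9]=[CH2:3]` C9 is the central carbon, double-bonded to both neighbours, and C3 is a methylene end.

Two orientations are open. One goes by the name substituted carbon at terminal nitrogen: `O=S(=O)(c1ccccc1)[N:7]=[N+:5]=[N-:1].C=[C:9]=[CH2:3]>>C=[C:9]1[N:1]=[N:5][N:7](S(=O)(=O)c2ccccc2)[CH2:3]1`. There N7-C3 forms and N1-C9 forms, giving the five-membered ring `C=[C:9]1[CH2:3][N:7](S(=O)(=O)c2ccccc2)[N:5]=[N:1]1`, with the exocyclic methylene on C9 next to N1. The other goes by the name substituted carbon at substituted nitrogen: `O=S(=O)(c1ccccc1)[N:7]=[N+:5]=[N-:1].C=[C:9]=[CH2:3]>>C=[C:9]1[N:7](S(=O)(=O)c2ccccc2)[N:5]=[N:1][CH2:3]1`. There N7-C9 forms and N1-C3 forms, giving the five-membered ring `C=[C:9]1[CH2:3][N:1]=[N:5][N:7]1S(=O)(=O)c1ccccc1`, with the exocyclic methylene on C9 next to N7, the nitrogen bearing the sulfonyl group. N7-N5 and C3-C9 each drop to a single bond on both paths.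

The forecaster mistakenly reasoned that the sulfonyl group would make N7 the electrophilic end of the azide and N1 the nucleophilic end; in an azide the substituted nitrogen is the nucleophilic end and the terminal nitrogen the electrophilic one. It reasoned that the methylene ends of the allene would be nucleophilic and the central carbon electrophilic. The forecaster judged that N7 with C9 and N1 with C3 would be the matched pairing, although on the polarities it had assigned this joins like with like; it thought that the opposite pairing would be mismatched. The forecaster expected that the substituted carbon at substituted nitrogen path would have the lower barrier. The forecaster guessed a definite size for the gap between the two barriers.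

The setting, unless another is named: electronic energy, ωB97M-V/def2-TZVP//B3LYP-D3(BJ)/def2-SVP, the gas phase, with a barrier measured from the separated molecules. The blind forecast that the substituted carbon at substituted nitrogen path would have the lower barrier holds: the barrier in electronic energy above the separated molecules at ωB97M-V/def2-TZVP//B3LYP-D3(BJ)/def2-SVP in the gas phase on the substituted carbon at terminal nitrogen path, 22.4 kcal/mol, is higher than that on the substituted carbon at substituted nitrogen path, 20.5 kcal/mol. On the size of the gap, the blind forecast of 3.0 kcal/mol for the gap by which the substituted carbon at substituted nitrogen path would lie below the other, both barriers taken in electronic energy above the separated molecules at ωB97M-V/def2-TZVP//B3LYP-D3(BJ)/def2-SVP in the gas phase, came out 1.1 kcal/mol too large, which counts as a hit.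

Set side by side, the substituted carbon at substituted nitrogen path is favoured over the substituted carbon at terminal nitrogen path, of the paths computed: the barrier in electronic energy above the separated molecules at ωB97M-V/def2-TZVP//B3LYP-D3(BJ)/def2-SVP in the gas phase of the substituted carbon at substituted nitrogen path lies 1.9 kcal/mol below that of the substituted carbon at terminal nitrogen path.

What do the two transition states look like? The reacting atoms form a ring of five atoms at the transition state on each path. By bond order is meant the Wiberg bond order in the IAO basis, by charge the IAO charge, at B3LYP-D3(BJ)/def2-SVP. The transition state is early in both paths. One optimised saddle point shows lengths of 2.24 Å for N7-C3 and 2.13 Å for N1-C9 at the transition state of the substituted carbon at terminal nitrogen path. In terms of progress, N1-C9 and N7-C3 are about equally far along at the transition state of the substituted carbon at terminal nitrogen path. The rival saddle point shows lengths of 2.19 Å for N7-C9 and 2.16 Å for N1-C3 at the transition state of the substituted carbon at substituted nitrogen path.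

Next come the charges. The two paths are about the same in the charge on N7 and the charge on N1, all at the transition state. On the carbons, one saddle point has C3 with a charge of -0.27 e at the transition state of the substituted carbon at terminal nitrogen path and C9 with a charge of 0.00 e. The other has C3 with a charge of -0.32 e at the transition state of the substituted carbon at substituted nitrogen path and C9 with a charge of 0.06 e.

Turning from the saddle points to the two ring products, the reaction energy in electronic energy between the separate, relaxed molecules of the two sides at ωB97M-V/def2-TZVP//B3LYP-D3(BJ)/def2-SVP in the gas phase on the substituted carbon at terminal nitrogen path, -41.7 kcal/mol, and that on the substituted carbon at substituted nitrogen path, -41.1 kcal/mol, are about the same.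

One further pair of barriers completes the comparison: the barrier in electronic energy above the separated molecules at B3LYP-D3(BJ)/def2-SVP in the gas phase on the substituted carbon at substituted nitrogen path, 13.9 kcal/mol, is lower than that on the substituted carbon at terminal nitrogen path, 16.2 kcal/mol.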